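How far does the computed barrier of this step differ from one level of theory to another?

The ring of atoms in which the bonds change can be traced in the reaction as drawn, `C1C[N+:5]([O-:9])=[CH:2]C1.N#CC[C:4]#[CH:6]>>N#CC[C:4]1=[CH:6][O:9][N:5]2CCC[C@@H:2]21`: at the saddle point, C2, N5, O9, C6 and C4 form a ring of five atoms.

In `[O-:9][N+:5]1=[CH:2]CCC1`, N5 carries a formal positive charge, O9 a formal negative charge, and N5 is doubly bonded to C2. In `[CH:6]#[C:4]CC#N`, C6 is the terminal carbon of the triple bond, and C4 bears a methylene group that carries the cyano group. Two bonds form, C2-C4 and O9-C6. C2-N5 drops to a single bond. C4-C6 is drawn triple on the left and double on the right.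

As drawn, from left to right, this step is a 1,3-dipolar cycloaddition of a nitrone to an alkyne.

The saddle point and the minima on both sides were optimised at B3LYP-D3(BJ)/def2-SVP, and every other level is a single point on those structures. What barrier does each level give? What reaction energy comes with each? How far does each barrier stand from the value at the geometry's own level?

The setting, unless another is named: electronic energy, B3LYP-D3(BJ)/def2-SVP, the gas phase, with a barrier measured from the separated molecules.

The starting value for the step is a 5.9 kcal/mol barrier above the separated molecules, in electronic energy at B3LYP-D3(BJ)/def2-SVP in the gas phase. A change of basis set alone brings a 5.5 kcal/mol barrier above the separated molecules, in electronic energy at B3LYP-D3(BJ)/6-31G(d)//B3LYP-D3(BJ)/def2-SVP in the gas phase. A second change of basis set brings a 10.8 kcal/mol barrier above the separated molecules, in electronic energy at B3LYP-D3(BJ)/def2-TZVP//B3LYP-D3(BJ)/def2-SVP in the gas phase. Changing the functional on the original basis set gives a 4.6 kcal/mol barrier above the separated molecules, in electronic energy at PBE0-D3(BJ)/def2-SVP//B3LYP-D3(BJ)/def2-SVP in the gas phase. The final level changes both functional and basis set, and the calculation arrives at an 11.0 kcal/mol barrier above the separated molecules, in electronic energy at ωB97M-V/def2-TZVP//B3LYP-D3(BJ)/def2-SVP in the gas phase.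

Now the reaction energies, in the same order of levels. The starting value is a -52.4 kcal/mol reaction energy between the separate, relaxed molecules of the two sides, in electronic energy at B3LYP-D3(BJ)/def2-SVP in the gas phase. Next comes a -54.5 kcal/mol reaction energy between the separate, relaxed molecules of the two sides, in electronic energy at B3LYP-D3(BJ)/6-31G(d)//B3LYP-D3(BJ)/def2-SVP in the gas phase. The second change of basis set brings a -44.8 kcal/mol reaction energy between the separate, relaxed molecules of the two sides, in electronic energy at B3LYP-D3(BJ)/def2-TZVP//B3LYP-D3(BJ)/def2-SVP in the gas phase. The change of functional gives a -59.3 kcal/mol reaction energy between the separate, relaxed molecules of the two sides, in electronic energy at PBE0-D3(BJ)/def2-SVP//B3LYP-D3(BJ)/def2-SVP in the gas phase. The final level yields a -52.4 kcal/mol reaction energy between the separate, relaxed molecules of the two sides, in electronic energy at ωB97M-V/def2-TZVP//B3LYP-D3(BJ)/def2-SVP in the gas phase.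

Each barrier can now be set against the geometry's own level. For the first change of basis set, going from B3LYP-D3(BJ)/def2-SVP to B3LYP-D3(BJ)/6-31G(d)//B3LYP-D3(BJ)/def2-SVP, in electronic energy in the gas phase, moves the barrier, counted from the separated molecules, by 0.4 kcal/mol: the two values count as about the same. For the second change of basis set, going from B3LYP-D3(BJ)/def2-SVP to B3LYP-D3(BJ)/def2-TZVP//B3LYP-D3(BJ)/def2-SVP, in electronic energy in the gas phase, raises the barrier, counted from the separated molecules, by 4.9 kcal/mol. For the change of functional, going from B3LYP-D3(BJ)/def2-SVP to PBE0-D3(BJ)/def2-SVP//B3LYP-D3(BJ)/def2-SVP, in electronic energy in the gas phase, lowers the barrier, counted from the separated molecules, by 1.3 kcal/mol. Finally, for the level that changes both, going from B3LYP-D3(BJ)/def2-SVP to ωB97M-V/def2-TZVP//B3LYP-D3(BJ)/def2-SVP, in electronic energy in the gas phase, raises the barrier, counted from the separated molecules, by 5.1 kcal/mol.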